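Look at the reactant `C=[C:2]1O[CH:1]=[C:9](C)[N:4]1N` with me and start from what is drawn. You see a five-membered ring. C2 sits between the ring oxygen and N4, and it carries a methylene group outside the ring. N4 bears an amino group. C9 bears a methyl group and is joined to C1 by a double bond, and C1 is joined to the ring oxygen on its other side. Now compare the product `C=[C:2]1O[CH:1]1/[C:9](C)=[N:4]/N`. What has to happen? C2-C1 forms and N4-C2 breaks. As drawn, C9-C1 drops to a single bond and N4-C9 rises to a double bond. A three-membered ring of C2, C1 and the oxygen remains, with the methylene group still on C2 and a side chain that runs from C1 through C9 to N4. The reacting atoms C2, C1, C9 and N4 make up a ring of four atoms at the transition state.

What would one expect from the structures alone? A forecaster reasoned that stretching the bond from nitrogen to C2 would leave positive character on C2. It thought that the oxygen lone pair and the methylene group would steady this charge. The forecaster argued that the negative character left on N4 would spread through C9 to C1 and, mistakenly, that it would spread onto the amino nitrogen, which is a lone-pair donor and cannot take up the charge by resonance. The forecaster therefore expected the cleavage at nitrogen to come before the new carbon-carbon bond. The forecaster pictured a stretched, charge-separated region before ring closure, so it expected a path in two stages. The forecaster judged that the step should run strongly uphill toward a small ring, so the transition state should be late. The forecaster assumed that a shift of this kind would be an unfavourable concerted process, and it guessed its barrier from that and from the cost of the small ring.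

Now walk along the path. Two conventions are needed. On the energies, barriers are counted from the minimum at the reactant end of the path; unless something else is named they are given in electronic energy, in the gas phase, at B3LYP-D3(BJ)/def2-SVP. On the bonding, the charges are IAO charges and the bond orders are of Wiberg's kind, in the IAO basis.

Where do the atoms stand near the reactant end? Keep your eye on the two bonds at C2: 3% into the stretch of the path in which the bonds change, the electronic energy at B3LYP-D3(BJ)/def2-SVP in the gas phase stands at 25.1 kcal/mol above the minimum at the reactant end of the path; C2-C1 is 2.17 Å long (bond order 0.01), N4-C2 is 1.52 Å long (0.97).

Move on to the other end of the stretch and look at the same two bonds again. There, 98% into that stretch the energy stands at 53.4 kcal/mol; C2-C1 is 1.50 Å long (bond order 0.94), N4-C2 is 2.26 Å long (0.07).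

Where between these two points is the top? In the calculation, the transition state lies at 65% of the stretch of the path in which the bonds change. On its position, then: the blind forecast that the transition state would be late does not hold: judged by how far the bond changes have come, the transition state is central.

How high is that top? The path has a barrier in electronic energy above the minimum at the reactant end of the path at B3LYP-D3(BJ)/def2-SVP in the gas phase that comes to 77.8 kcal/mol. A single-point energy on the same geometries yields a barrier in electronic energy above the minimum at the reactant end of the path at ωB97M-V/def2-TZVP//B3LYP-D3(BJ)/def2-SVP in the gas phase that comes to 78.1 kcal/mol. The blind forecast of 45.0 kcal/mol for the barrier in electronic energy above the minimum at the reactant end of the path at B3LYP-D3(BJ)/def2-SVP in the gas phase came out 32.8 kcal/mol too low.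

What of the sequence of the two bonds? N4-C2 reaches half of its change at 50% of the stretch of the path in which the bonds change, and C2-C1 reaches half of its change at 65% of that stretch. As for which goes ahead, the blind forecast that N4-C2 would change before C2-C1 along the path has the numbers leaning in its favour: they put N4-C2 ahead, though not by enough on every measure for a firm call.

And the form of the path as a whole? The forecast that the path would run in two stages does not hold: the path runs in one stage.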